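In the rearrangement `CCOC(=O)[C@H:2]([C:6]#[CH:8])[O:4][CH:7]=[CH2:5]>>CCOC(=O)[CH:2]=[C:6]=[CH:8][CH2:5][CH:7]=[O:4]`, one new bond has to be made, C5-C8, and one has to be broken, O4-C2. C2 is the stereocentre of the reactant and carries four different groups: a hydrogen, the ethyl ester group, the ethynyl unit of C6 and C8, and the oxygen O4. O4 is an ether oxygen, and its second partner is C7 of a vinyl group whose methylene end is C5. C8 is the terminal alkyne carbon and carries one hydrogen. Read along the drawn bonds, the atoms run C5, C7, O4, C2, C6, C8: a chain of six atoms with a double bond at one end, a triple bond at the other, and O4-C2 in its middle. The two ends of this chain, C5 and C8, are the atoms that join. The valences along the chain then have to be balanced by the four remaining bonds. C7-O4 rises to a double bond, and C7 becomes the carbon of an aldehyde group with O4 as its oxygen. C5-C7 drops to a single bond, so C5 stays a methylene group, now standing between C8 and the aldehyde carbon. C2-C6 rises to a double bond and the C6-C8 triple bond drops to a double bond, which turns C2, C6 and C8 into an allene unit. The ester group stays on C2, and each hydrogen stays on its atom, so the product is an isomer of the reactant. All six bond changes belong to the same step. At the transition state of this step the ester carbonyl group is s-cis to the forming C2-C6 double bond, and the reacting atoms form a ring of six atoms. Energies are electronic, at B3LYP-D3(BJ)/def2-SVP; the barrier is counted from the minimum at the reactant end of the path; each number in a solvent rests on single points at the gas-phase geometries and is set against the gas phase; 0.5 kcal/mol or less counts as about the same. The calculation finds a barrier of 25.3 kcal/mol in the gas phase for this step. The conductor-like model raises the barrier by 0.3 kcal/mol in acetonitrile and raises it by 0.2 kcal/mol in toluene: both count as about the same as in the gas phase. SMD leaves the barrier unchanged to the tenth of a kcal/mol in acetonitrile and lowers it by 0.5 kcal/mol in toluene: both count as about the same as in the gas phase. Between the conductor-like model and SMD the barrier differs most for toluene: by 0.7 kcal/mol, SMD's being the lower. Charges are IAO charges. As drawn, C2 is the carbon bearing the ester group, O4 the ether oxygen, C7 and C5 the two vinyl carbons, and C6 and C8 the two alkyne carbons; at these atoms C5-C8 forms, O4-C2 breaks, C7-O4 and C2-C6 rise to double bonds, C5-C7 drops to a single bond, and the C6-C8 triple bond drops to a double bond. Signs aside, the labelled atoms bear about as much charge at the transition state as at the reactant end of the path. Take 100 steps computed alike whose labelled atoms bear about as much charge, signs aside, at the transition state: acetonitrile in the conductor-like model lowers the barrier in 51 of them, leaves it about the same in 33 and raises it in 16; this step is among the 33 with about the same barrier; in SMD acetonitrile leaves this step's barrier about the same.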